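Notes to self, reading the drawing first: `C[N+:8]([BH3-:1])=[C:3](C1CC1)C1CC1>>C[N:8]([BH2:1])[CH:3](C1CC1)C1CC1`. Around the reacting atoms on the left, C3 bears two cyclopropyl rings and is double-bonded to N8. Each cyclopropyl ring is attached to C3 through one ring carbon, and each ring has three carbons. N8 bears a methyl group and B1, and carries a formal positive charge. B1 bears three hydrogens, H1 among them, and carries a formal negative charge. The two formal charges cancel, and the adduct as a whole is neutral. C3 bears no hydrogen on the left.

As drawn, from left to right, this step is a hydride shift from boron to carbon in the Lewis adduct of a borane and an imine. The step starts from the Lewis adduct of the borane and the imine, and the B-N bond stays; the saddle point and the path are computed here for that adduct alone, in the gas phase.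

Two drawn bonds are at stake at H1: the B1-H1 bond breaks and the H1-C3 bond forms. C3-N8 drops to a single bond. What is new in the product `[BH2:1][N:8](C)[CH:3](C1CC1)C1CC1`: C3 now bears the former H1 beside its two cyclopropyl rings and N8, B1 bears two hydrogens, and N8 and B1 carry no formal charge.

Counted from the reactant at its lowest located minimum: electronic energies, gas phase, geometries from B3LYP-D3(BJ)/def2-SVP throughout. The barrier of this step: 24.1 kcal/mol at B3LYP-D3(BJ)/def2-SVP; 22.3 kcal/mol at ωB97M-V/def2-TZVP; the move, -1.8 kcal/mol. For that change the class's median is -0.6 kcal/mol over 108 steps computed alike; eight of ten lie between -1.8 kcal/mol and +0.3 kcal/mol; this step lies at the lower edge of that span. In size the class's median move, -0.6 kcal/mol, stays under the allowance, so the allowance matters more; take what B3LYP-D3(BJ)/def2-SVP gives for the barrier of a next step computed alike, add the class's median, and the result estimates the ωB97M-V/def2-TZVP barrier within an allowance of 1.2 kcal/mol: for eight of ten or more of the counted steps the allowance was enough. This step's own barriers, 24.1 kcal/mol at B3LYP-D3(BJ)/def2-SVP and 22.3 kcal/mol at ωB97M-V/def2-TZVP, differ by 1.8 kcal/mol; counting the median in, the sum is 23.5 kcal/mol, the distance 1.2 kcal/mol: within the allowance. This step is one of the 108 steps counted.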